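`[CH2:8]=[NH+:1][CH2-:7].CO/[CH:5]=[CH:4]/C>>CO[C@H:5]1[CH2:7][NH:1][CH2:8][C@@H:4]1C`

`[CH2:8]=[NH+:1][CH2-:7].C/[CH:4]=[CH:5]/CO>>C[C@H:4]1[CH2:8][NH:1][CH2:7][C@@H:5]1CO`

The two reactions shown share their class: either one, taken from left to right as drawn, is a 1,3-dipolar cycloaddition of an azomethine ylide to an alkene.

The one change between the two reactions lies on C5: it carries a methoxy group, bonded through its oxygen, in the methoxy member, and a hydroxymethyl group, bonded through its methylene carbon, in the hydroxymethyl member. On the left-hand side of each reaction stand two molecules: the azomethine ylide, with N1 between the carbons C7 and C8, and an alkene with the double bond C4-C5. On the right-hand side stands one molecule, a saturated five-membered ring of N1, C7, C5, C4 and C8. In both members the right-hand side has two bonds that the left-hand side lacks, C8-C4 and C7-C5. C8-N1 drops to a single bond, C4-C5 drops to a single bond, and the formal charges on N1 and C7 are gone. On both sides of each reaction, the changed group stands directly on C5, an atom of the new bond C7-C5.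

One definition serves both members: right-hand side less left-hand side, taken between the separate, relaxed molecules of the two sides; the same structures, optimised at B3LYP-D3(BJ)/def2-SVP, are used for both kinds of energy, and the harmonic frequencies come from that level; which member has the lower, that is the more negative, reaction energy is said only for differences above 1.0 kcal/mol; the four reaction energies are computed at B3LYP-D3(BJ)/def2-SVP for the gas phase; the zero-point-corrected energy of a molecule is its electronic energy together with what its harmonic vibrations hold at absolute zero.

Taken in electronic energy, the reaction energy is -62.5 kcal/mol in the methoxy member's case and -70.0 kcal/mol in the hydroxymethyl member's: a difference of 7.5 kcal/mol, and the hydroxymethyl member lies lower.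

The methoxy member's reaction energy in the zero-point-corrected energy amounts to -56.6 kcal/mol, the hydroxymethyl member's to -62.9 kcal/mol; the two differ by 6.3 kcal/mol, with the hydroxymethyl member the lower.

Subtracting the methoxy member's reaction energy from the hydroxymethyl member's gives the energy of a formal exchange: the hydroxymethyl member's reaction forwards, the methoxy member's backwards.

The shifts from electronic energy to the zero-point-corrected energy are +5.9 kcal/mol (the methoxy member) and +7.1 kcal/mol (the hydroxymethyl member); the difference reads -7.5 kcal/mol in electronic energy and -6.3 kcal/mol in the zero-point-corrected energy and so changes by 1.2 kcal/mol.

In this class, where 603 pairs of 487 reactions are counted, the median shift of a reaction energy is 5.3 kcal/mol in size, the median change of a difference 0.3 kcal/mol; eight in ten differences change by 0.7 kcal/mol or less; a lower member is named in electronic energy in 488 pairs; in the zero-point-corrected energy that member stays lower in 478, gives way in none, and the call is too close in 10; this pair is one of the pairs counted for the class.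

For one more pair from the class, take the difference in the zero-point-corrected energy to be its value in electronic energy: within 0.7 kcal/mol of that value eight times out of ten; the ranking is kept in 478 of 488 ranked pairs; single reaction energies are shifted at least twice as much, 5.3 kcal/mol against 0.3 kcal/mol in the median; the 0.7 kcal/mol reflects how the differences scatter, not how accurate the harmonic treatment is.

Carried over unchanged, this pair's difference would be off by 1.2 kcal/mol, outside the 0.7 kcal/mol allowed; the hydroxymethyl member stays the lower member, in electronic energy and in the zero-point-corrected energy.

How often such an estimate holds was counted on some computed cases of the class; for further cases it may hold less often.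

With the geometries unchanged, a better level, ωB97M-V/def2-TZVP, gives electronic reaction energies of -70.7 kcal/mol for the methoxy member and -75.5 kcal/mol for the hydroxymethyl member.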